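At the reactant end of the path the two partners are still separate molecules held in a complex: `C[C:5]#[N+:6][O-:2]`, a methyl-bearing chain in which C5 is triply bonded to a positively charged N6 that carries the negatively charged O2, and `O=C1C=CC(=O)[CH:1]=[C:7]1Cl`, a six-membered ring with two carbonyl groups and two ring double bonds. One of those double bonds, C7-C1, has the chlorine on C7 and a hydrogen on C1. The product is `C[C:5]1=[N:6][O:2][C@H:1]2C(=O)C=CC(=O)[C@@:7]12Cl`. Reading one drawing against the other gives the bookkeeping. C5-C7 forms and O2-C1 forms. C5-N6 drops to a double bond, and C7-C1 drops to a single bond. C5, N6 and O2 are already linked in a chain, and C7 is joined to C1, so a new ring of five atoms closes onto the six-membered one; C7 keeps its chlorine and ends with four single bonds.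

The drawings leave several things open. Where along the path does the transition state lie? How long are the two new bonds there, and what bond order does each have? How high is the barrier? Do the bonds change in one stage or in several?

Some conventions are needed for what comes next. For the energies, unless something else is named, an energy here is an electronic energy at B3LYP-D3(BJ)/def2-SVP in the gas phase, and a barrier is counted from the complex of the two partners. For the bonds, the bond orders are of Wiberg's kind, in the IAO basis.

The place to look is the top of the energy profile, where the five reacting atoms C5, N6, O2, C1 and C7 form a ring, and the two contacts that close this ring are the ones to read. In the computed path, 41% into the stretch of the path in which the bonds change, the electronic energy at B3LYP-D3(BJ)/def2-SVP in the gas phase stands at 17.3 kcal/mol above the complex of the two partners; C5-C7 is 2.13 Å long (bond order 0.34), O2-C1 is 2.16 Å long (0.29). As to the location of the saddle point on the scale of bond change, judged by how far the bond changes have come, the transition state is early.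

The height of the path at this point is its barrier, and the calculation yields a barrier in electronic energy above the complex of the two partners at B3LYP-D3(BJ)/def2-SVP in the gas phase that comes to 17.3 kcal/mol. A single-point energy on the same geometries supplies a barrier in electronic energy above the complex of the two partners at ωB97M-V/def2-TZVP//B3LYP-D3(BJ)/def2-SVP in the gas phase that comes to 18.8 kcal/mol.

The question of stages comes next, and it concerns all the changing bonds of the ring rather than the two new ones alone. On this the computed bond orders are explicit: along the path the bonds change in one stage. For each of the two new bonds the calculation also locates a midpoint of its own. For the carbon-carbon contact, C5-C7 is half changed at 51% of the stretch of the path in which the bonds change. For the oxygen-carbon contact, O2-C1 is half changed at 57% of that stretch.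

What remains is the product end, where the thing to inspect is the closed five-membered ring, the lengths of its two new bonds, and the energy of the system relative to the starting complex. There, 99% into the stretch of the path in which the bonds change, the electronic energy at B3LYP-D3(BJ)/def2-SVP in the gas phase stands at 16.1 kcal/mol below the complex of the two partners; C5-C7 is 1.55 Å long (bond order 0.93), O2-C1 is 1.58 Å long (0.84).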